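How far, and which way, is the barrier of this step corrected, and what margin do I keep for a further step?

Start with the groups around the reacting atoms in `[H]/N=[C:8](\N)[C:6](N)(N)[C-:2]=[NH2+:9]>>[H]/N=[C:8](\N)[C:2]([NH2:9])=[C:6](N)N`: C6 carries two amino groups and stands between C2 and C8. A carbon-carbon bond forms, a carbon-carbon bond breaks, a carbon-carbon single bond becomes a double bond and a carbon-nitrogen double bond becomes a single bond: this pattern the step shares with the other members of its class, steps that start from one molecule, all from a public data set, all recomputed at one level. The class takes in which changing bonds share an atom and leaves out all else in a structure; in size the members go up to 9 non-hydrogen atoms.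

Let us take the reactant atom by atom. It is an open chain of three carbons, C2, C6 and C8, with no ring anywhere in the drawing. C2 stands at one end of that chain and carries a formal negative charge. Its two neighbours are C6 and, through a double bond, N9. N9 holds two hydrogens and a formal positive charge, and the two charges cancel, leaving a neutral molecule. C8 stands at the other end and bears an amino group and a doubly bonded nitrogen with one hydrogen.

Now the changes. C6-C8 breaks and C2-C8 forms, giving C8 a new carbon partner. C2-N9 drops to a single bond, and C2-C6 rises to a double bond. At the saddle point, C2, C6 and C8 form a three-membered ring, with N9 outside it. The product has C2 bearing C8 and an amino group, joined to C6 by the new double bond, and it carries no formal charges.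

One level throughout, B3LYP-D3(BJ)/def2-SVP, geometries and harmonic frequencies included; 298.15 K, an ideal gas at 1 atm; in this class one molecule passes through the saddle point; each barrier is taken from the minimum at the reactant end of the path. A free energy of activation holds more than the electronic barrier: the changes in zero-point energy and thermal enthalpy, and the entropy change times minus the temperature. A correction of -1.5 kcal/mol leads from this step's barrier of 20.1 kcal/mol in electronic energy to 18.6 kcal/mol in free energy. Four in five of 114 counted steps of the class show a correction from -2.2 kcal/mol to -0.5 kcal/mol, median -1.3 kcal/mol; this step's correction lies inside that range. For a further step of the class: its electronic barrier less 1.3 kcal/mol, margin 0.9 kcal/mol: enough in at least four of five counted steps. For this step the median correction gives 18.8 kcal/mol, the computed barrier 18.6 kcal/mol: a gap of 0.2 kcal/mol, inside the margin.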